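Question: for the addition of `C[O:2][CH3:9]` to `CC(=O)[C:6](N)=[O:1]` giving `[CH3:9][O:1][C:6](N)([O:2]C)C(C)=O`, how high is the barrier, how long are O2-C6 and C9-O2 at the saddle point, and where does that saddle point lie between the two sides?

The forecaster could see the drawn structures, the list of changing bonds, the method and the medium. It could see no energy, no length and no bond order. The labelled reaction is `CC(=O)[C:6](N)=[O:1].C[O:2][CH3:9]>>CC(=O)[C:6](N)([O:1][CH3:9])[O:2]C`. Read off the drawing, O2-C6 forms, C9-O1 forms and C9-O2 breaks, while C6-O1 drops to a single bond. The reacting atoms C6, O1, C9 and O2 make a ring of four atoms at the transition state.

The forecaster reasoned that the small ring would force the methyl carbon to change oxygens from the front side. It thought that such a transfer should be very costly, because the methyl carbon would become cation-like between two oxygens. The forecaster judged the ether oxygen to be a weak nucleophile. It reasoned that the amide carbon would be a poor electrophile because of donation from the amino group, and that the neighbouring acetyl group should help only somewhat. The forecaster argued that a gas-phase setting would offer nothing to stabilise separated charge. A very high barrier was therefore expected. The forecaster thought the product should lie above the reactants, having given up the carbonyl pi bond for a sigma bond, and that this should push the transition state toward the product side. It pictured the ether oxygen as largely bound to the carbonyl carbon at the saddle point, so that the new bond should be near its final length. The forecaster expected the methyl-oxygen bond being given up to be strongly stretched. From one bond almost made and another stretched beyond its normal length, the forecaster concluded that the transition state should be late.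

Bond orders (Wiberg, IAO basis) and IAO charges are ours, at B3LYP-D3(BJ)/def2-SVP on the geometries of the RGD1 data set. The saddle point and the energies are that set's own: electronic energies at B3LYP-D3/TZVP in the gas phase, each side as the set optimised it, each molecule on its own. The set assigned the saddle point to this reaction with a trained classifier, and it reports no path followed from it at a DFT level.

The optimised saddle point has an O2-C6 distance of 1.58 Å at the transition state. For this new bond to the carbonyl carbon, the forecast of 1.60 Å for O2-C6 is 0.02 Å longer than the calculated value and counts as a hit. The bond from the methyl carbon to the ether oxygen comes next, with a C9-O2 distance of 2.02 Å. The forecast of 2.00 Å for C9-O2 is 0.02 Å shorter than the calculated value and counts as a hit. The remaining side of the ring, to the carbonyl oxygen, shows a C9-O1 distance of 2.11 Å.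

In bond orders, O2-C6 stands at 72% of its change in bond order, and C9-O1 stands at 43% of its change in bond order. For the bond given up, C9-O2 stands at 58% of its change in bond order. On average the three forming and breaking bonds stand at 58% of their change in bond order. As to where the saddle point lies: the blind forecast that the transition state would be late does not hold: the saddle point is central.

Now the energies. The calculation finds a 10.8 kcal/mol reaction energy. For the way back there is a reverse barrier of 61.1 kcal/mol above the product. The forward climb comes out as a barrier of 71.9 kcal/mol above the separate reactants. On this height, the blind forecast of 75.0 kcal/mol for the barrier lies 3.1 kcal/mol over the calculated value.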